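Which bonds have to be made and broken in `CC(=O)[N-:5][N+:2](C)=[CH2:9].C/[CH:1]=[CH:6]/C#N>>CC(=O)[N:5]1[N:2](C)[CH2:9][C@H:1](C)[C@H:6]1C#N`, and what does each reacting atom carry?

The step drawn here, read from left to right, is a 1,3-dipolar cycloaddition of an azomethine imine to an alkene.

Two bonds form, C9-C1 and N5-C6. The C9-N2 bond drops to a single bond, and the C1-C6 bond drops to a single bond. Neither of these two breaks: each pair of atoms stays bonded, and every atom of both molecules ends up in the one product.

The azomethine imine `[CH2:9]=[N+:2](C)[N-:5]C(C)=O` supplies a chain of three atoms. C9, a methylene end, is double-bonded to N2. N2 bears a formal positive charge and a methyl group, and it is singly bonded to N5. N5 bears a formal negative charge and an acetyl group, attached through the carbonyl carbon. The alkene `C/[CH:1]=[CH:6]/C#N` is drawn trans, and its double bond joins C1 and C6. C1 carries a methyl group and one hydrogen; C6 carries a cyano group and one hydrogen.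

The two ends of the chain, C9 and N5, are the atoms that take up the alkene: C9 pairs with the methyl-bearing C1, and N5 with the cyano-bearing C6. The middle atom, N2, gains no new partner. The transition state of this step has the endo shape.

The product `CC(=O)[N:5]1[C@H:6](C#N)[C@@H:1](C)[CH2:9][N:2]1C` holds a new five-membered ring of N5, N2, C9, C1 and C6, with the formal charges gone. C1 and C6 are now stereocentres, and the ring has no double bond left.

Gas phase, electronic energies, barriers from the separated molecules; the geometries come from B3LYP-D3(BJ)/def2-SVP. 4.5 kcal/mol at B3LYP-D3(BJ)/def2-SVP, 9.1 kcal/mol at B3LYP-D3(BJ)/def2-TZVP: this step's barrier moves by +4.6 kcal/mol between the two. The class's own record, 95 steps computed alike: a median move of +4.2 kcal/mol, eight of ten from +3.5 kcal/mol to +5.0 kcal/mol: this step lies inside that span. What to allow for on a next step of this class computed alike: 0.8 kcal/mol around the barrier at B3LYP-D3(BJ)/def2-SVP with the class's median added, as in eight of ten or more of these steps. For this step too the sum came within the allowance: 8.7 kcal/mol, 0.4 kcal/mol from its barrier at B3LYP-D3(BJ)/def2-TZVP; with nothing added the two barriers lie 4.6 kcal/mol apart; this step is one of the 95 steps counted.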